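Student: When `CC(=O)O` meets `CC#CN`, how far does the barrier of this step differ from one level of theory to the next?

Tutor: Let us begin with the drawn structures, `C[C:2](O)=[O:5].C[C:1]#[C:4]N>>C[C:1]1=[C:4](N)[O:5][C:2]1(C)O`. In the acid, C2 carries a methyl group and a hydroxyl group and is double-bonded to O5. In `C[C:1]#[C:4]N`, C1 carries a methyl group, C4 carries the amino group, and these two carbons share a triple bond. Two bonds form, C2-C1 and O5-C4. C2-O5 drops to a single bond, and C4-C1 drops to a double bond. The product, `C[C:1]1=[C:4](N)[O:5][C:2]1(C)O`, has a four-membered ring made of C1, C4, O5 and C2, with the methyl and hydroxyl groups both on C2 and the amino group on C4.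

At the saddle point the reacting atoms form a ring of four atoms. That saddle point and the minima on both sides were optimised at B3LYP-D3(BJ)/def2-SVP. Those structures were then kept, and every other level is a single point on them.

Two questions are open. What barrier does each level give on these structures? How far does each of those barriers stand from the one at the level that found the geometry?

Unless something else is named, an energy here is an electronic energy at B3LYP-D3(BJ)/def2-SVP in the gas phase, and a barrier is counted from the separated molecules. The step has a 45.3 kcal/mol barrier in electronic energy above the separated molecules at B3LYP-D3(BJ)/def2-SVP in the gas phase. On the same structures, the first single point gives a 51.1 kcal/mol barrier in electronic energy above the separated molecules at B3LYP/def2-SVP//B3LYP-D3(BJ)/def2-SVP in the gas phase. The second single point gives the step a 48.5 kcal/mol barrier in electronic energy above the separated molecules at M06-2X/def2-TZVP//B3LYP-D3(BJ)/def2-SVP in the gas phase. The third assigns it a 45.4 kcal/mol barrier in electronic energy above the separated molecules at ωB97M-V/def2-TZVP//B3LYP-D3(BJ)/def2-SVP in the gas phase.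

Now the shifts, in the same order, beginning with the dispersion term on its own: at B3LYP-D3(BJ)/def2-SVP, in electronic energy, the D3(BJ) dispersion term lowers the barrier, counted from the separated molecules, by 5.9 kcal/mol. Turning to the next single point, set against B3LYP-D3(BJ)/def2-SVP, M06-2X/def2-TZVP//B3LYP-D3(BJ)/def2-SVP raises the barrier, counted from the separated molecules, by 3.3 kcal/mol, both in electronic energy in the gas phase. And for the last of the three, set against B3LYP-D3(BJ)/def2-SVP, ωB97M-V/def2-TZVP//B3LYP-D3(BJ)/def2-SVP moves the barrier, counted from the separated molecules, by 0.1 kcal/mol, which counts as about the same, both in electronic energy in the gas phase.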